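Start with what the drawing settles and what it leaves open. One molecule is `C[N+:9](=[CH2:1])[N-:6]C(=O)C(F)(F)F`. Its methylene end, C1, is double-bonded to N9, which carries a methyl group and a formal positive charge. Next to N9 stands N6, with a formal negative charge and a trifluoroacetyl group. The partner is `OC[C:8]#[CH:3]`. Its triple bond runs between C3, which bears a hydrogen, and C8, which bears the hydroxymethyl group.

Two pairings are open to these molecules, and the drawing alone cannot choose between them. One pairing, the substituted carbon at nitrogen path, is `C[N+:9](=[CH2:1])[N-:6]C(=O)C(F)(F)F.OC[C:8]#[CH:3]>>C[N:9]1[CH2:1][CH:3]=[C:8](CO)[N:6]1C(=O)C(F)(F)F`. Here C1-C3 and N6-C8 form. The other, the substituted carbon at carbon path, is `C[N+:9](=[CH2:1])[N-:6]C(=O)C(F)(F)F.OC[C:8]#[CH:3]>>C[N:9]1[CH2:1][C:8](CO)=[CH:3][N:6]1C(=O)C(F)(F)F`. Here C1-C8 and N6-C3 form. Each product holds a five-membered ring, and the two products differ in the position of the hydroxymethyl group.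

What has to be known, then, is which pairing has the lower barrier, and by how much. What could be argued from the structures before any calculation? The forecaster reasoned that the trifluoroacetyl group would pull electron density off N6 into its carbonyl. It reasoned that C1 would then be the more reactive end of the molecule. The forecaster thought that C3 would be the more exposed and more accepting carbon of the triple bond. A pairing of C1 with C3 should then be the dominant interaction, and that pairing would place C8 next to N6. The other pairing would ask the weaker N6 end to attack C3. The forecaster also reasoned that the hydroxyl of the hydroxymethyl group could reach the carbonyl oxygen with C8 beside N6, and that this contact would help that transition state. The forecaster expected that the substituted carbon at nitrogen path would have the lower barrier. It also guessed a figure for the gap between the two barriers.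

Unless something else is named, an energy here is an electronic energy at ωB97M-V/def2-TZVP on geometries from B3LYP-D3(BJ)/def2-SVP in the gas phase and a barrier is counted from the separated molecules. The blind forecast that the substituted carbon at nitrogen path would have the lower barrier holds: the barrier in electronic energy above the separated molecules at ωB97M-V/def2-TZVP//B3LYP-D3(BJ)/def2-SVP in the gas phase on the substituted carbon at nitrogen path, 5.6 kcal/mol, is lower than that on the substituted carbon at carbon path, 11.0 kcal/mol. On the size of the gap, the blind forecast of 2.0 kcal/mol for the gap by which the substituted carbon at nitrogen path would lie below the other, both barriers taken in electronic energy above the separated molecules at ωB97M-V/def2-TZVP//B3LYP-D3(BJ)/def2-SVP in the gas phase, came out 3.4 kcal/mol too small.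

Those are heights alone. What do the structures at the top look like, and how far have the new bonds come? By bond order is meant the Wiberg bond order in the IAO basis, by charge the IAO charge, at B3LYP-D3(BJ)/def2-SVP. The optimised saddle point has lengths of 2.00 Å for C1-C3 and 2.62 Å for N6-C8 at the transition state of the substituted carbon at nitrogen path, and at the transition state of the substituted carbon at nitrogen path, N6-C8 is less advanced than C1-C3. The same question on the rival path brings lengths of 2.18 Å for C1-C8 and 2.30 Å for N6-C3 at the transition state of the substituted carbon at carbon path. The transition state is early in both paths.

Now set the two barriers side by side. The substituted carbon at nitrogen path is favoured over the substituted carbon at carbon path, of the paths computed, and the barrier in electronic energy above the separated molecules at ωB97M-V/def2-TZVP//B3LYP-D3(BJ)/def2-SVP in the gas phase of the substituted carbon at nitrogen path lies 5.4 kcal/mol below that of the substituted carbon at carbon path.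

Where do the two saddle points differ in charge? At the methylene end, the charge on C1 at the transition state of the substituted carbon at carbon path, -0.13 e, and that at the transition state of the substituted carbon at nitrogen path, -0.13 e, are about the same. At the other end of the same molecule, the charge on N6 at the transition state of the substituted carbon at nitrogen path, -0.35 e, is more negative than that at the transition state of the substituted carbon at carbon path, -0.31 e. What of the two carbons of the triple bond? They carry -0.23 e on C3 at the transition state of the substituted carbon at nitrogen path and 0.02 e on C8. On the rival path the same carbons carry -0.11 e on C8 at the transition state of the substituted carbon at carbon path and -0.15 e on C3.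

And the two products? The reaction energy in electronic energy between the separate, relaxed molecules of the two sides at ωB97M-V/def2-TZVP//B3LYP-D3(BJ)/def2-SVP in the gas phase on the substituted carbon at carbon path, -59.9 kcal/mol, is higher than that on the substituted carbon at nitrogen path, -63.7 kcal/mol.

Last, how much depends on the method used for the energies? The barrier in electronic energy above the separated molecules at B3LYP-D3(BJ)/def2-SVP in the gas phase on the substituted carbon at carbon path, 4.5 kcal/mol, is higher than that on the substituted carbon at nitrogen path, -2.7 kcal/mol.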